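The forecaster in this case saw the structures, the bonds that change and what was asked, and it saw no number from the calculation. The reaction as drawn is `COc1ccc([C@@H](C)n2c(=O)n3cnc(C(N)=O)c3n[n:7]2)cc1.C[CH2:2][Br:3]>>COc1ccc([C@@H](C)n2c(=O)n3cnc(C(N)=O)c3n[n+:7]2[CH2:2]C)cc1.[Br-:3]`. The reaction is a substitution of halide by the ring nitrogen of a pyridine-type heteroarene. The substrate is a fused system: a six-membered ring bearing a ring carbonyl group, joined to an imidazole ring that carries a carboxamide group. N7 is an unsubstituted ring nitrogen, bonded to the nitrogen that bears the branched benzylic group with its methoxyphenyl ring. C2 is the methylene carbon of the bromoethane. Two bonds change: N7-C2 forms and C2-Br3 breaks. In the product N7 bears the ethyl group and a formal positive charge, and bromide is the second product. OrbMol v2, a neural network potential, gave the numbers.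

The forecaster reasoned that a neutral nitrogen attacking C2 from the back would separate charge at great cost, with nothing around the molecules to take that charge up. The forecaster judged N7 to be a poor nucleophile within an electron-poor fused system. The branched group on the neighbouring nitrogen should hinder the approach of the ethyl group. The forecaster thought that only the attraction between the emerging cation and bromide would keep the barrier within reach. It reasoned that bringing two molecules together would add a further free-energy cost to the electronic barrier. The forecaster reasoned that the weak nucleophile would give a late transition state. It reasoned that separating the charge would require a substantially stretched C2-Br3. N7-C2 should be fairly well formed at the transition state, and it should stay clearly longer than the final bond.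

Now to the calculation. The zero is the separated molecules, the scale gas-phase free energy (Grimme, 1 M), save where noted. For the two sides of the step, the calculation gives a reaction energy of 118.0 kcal/mol between the separate, relaxed molecules of the two sides. Only one starting conformer was followed. The step carries a barrier that comes to 49.9 kcal/mol. The blind forecast of 42.0 kcal/mol for the barrier lies 7.9 kcal/mol under the calculated value.

Geometry comes next. Wiberg bond orders and charges come from GFN2-xTB. The three reacting atoms N7, C2 and Br3 make an angle N7-C2-Br3 of 156° at the transition state. The bond to bromine comes first, with C2-Br3 measuring 1.96 Å at the reactant end of the path. The optimised saddle point has C2-Br3 measuring 2.67 Å at the transition state. The forecast of 2.60 Å for C2-Br3 is 0.07 Å shorter than the calculated value and counts as a hit. That same picture gives a C2-Br3 bond order of 0.37 and an N7-C2 bond order of 0.41. Turning to the bond to nitrogen, the product side shows N7-C2 measuring 1.49 Å at the product end of the path. The saddle point has N7-C2 measuring 1.93 Å at the transition state. The forecast of 1.95 Å for N7-C2 is 0.02 Å longer than the calculated value and counts as a hit. The potential learned from ωB97M-V/def2-TZVPD. The uphill reaction energy belongs to the gas phase, where nothing solvates the ions that form; in a polar solvent such an alkylation as a rule runs downhill.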